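First reaction, as drawn: `[H]/N=[C:2](\N)[CH2:8][C:5](=[O:6])[NH2:1]>>[O:6]=[C:5]=[CH2:8].N=[C:2](N)[NH2:1]`. Second reaction, as drawn: `[H]/N=[CH:13]/[NH:3]N>>[H][H].N=[C:13]=[N:3]N`.

Start with the first reaction and just read the drawing. What goes in is a short chain built around one methylene carbon, C8, with a functional group on either side of it. To one side sits C2, the central carbon of an amidine group: it has a double bond to an imine nitrogen that bears a hydrogen, and a single bond to an amino nitrogen. To the other side sits C5, the carbonyl carbon of a primary amide: O6 is its carbonyl oxygen and N1 is its amide nitrogen, with two hydrogens on it. The chain runs amidine carbon, methylene carbon, amide carbon, and C8 keeps the two nitrogen-bearing ends apart.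

Now the changes, bond by bond. C2-N1 forms: the amide nitrogen ends up on the amidine carbon. C5-N1 breaks: the same nitrogen is gone from the carbonyl carbon. C8-C2 breaks as well, and the carbon chain comes apart there. C8-C5 rises to a double bond. Two bonds break and one forms, and the amide nitrogen has in effect moved across from C5 to C2. What stands at the end that was absent at the start: a ketene, with C8 doubly bonded to C5 and C5 doubly bonded to O6, and guanidine, with C2 carrying three nitrogens, N1 among them. The hydrogens on C8 and on the nitrogens stay where they are in the drawing. In the transition state four of the five named atoms form a ring, and a bond that changes only in its computed order, C5-O6, lies outside it.

Each barrier is counted from the minimum at the reactant end of the path; all stand at ωB97M-V/def2-TZVP on geometries from B3LYP-D3(BJ)/def2-SVP in the gas phase. Zero-point and thermal terms come from a frequency calculation at B3LYP-D3(BJ)/def2-SVP, at 298.15 K. The barrier of the first reaction, kind by kind, in kcal/mol: 87.4 (electronic energy), 84.6 (with zero-point energy), 84.3 (enthalpy), 85.6 (free energy, harmonic, 1 atm), 85.2 (free energy, low modes after Grimme, 1 M).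

On to the second reaction. What goes in is a short open chain of one carbon and three nitrogens. C13 bears H13, a double bond to an imine nitrogen with its own hydrogen, and a single bond to N3. N3 bears H3 and an amino group, which puts a single bond between two nitrogens at the end of the chain. Here hydrogens are named too, after the atoms that bear them: H13 on the carbon, H3 on the neighbouring nitrogen.

The changes: H3-H13 forms, C13-H13 breaks, N3-H3 breaks, and N3-C13 rises to a double bond. The two named hydrogens leave as dihydrogen, and what stays behind is a carbodiimide: C13 doubly bonded to the imine nitrogen and doubly bonded to N3, with the amino group on N3. The bond between the two nitrogens and the hydrogen on the imine nitrogen are untouched in the drawing. In the transition state the reacting atoms form a ring of four atoms.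

From electronic energy to free energy, the second reaction's barrier in kcal/mol reads 86.3 (electronic energy), 79.3 (zero-point energy added), 79.2 (enthalpy), 79.6 (free energy, harmonic, 1 atm), 79.6 (free energy, low modes after Grimme, 1 M). A move of the standard state from 1 atm to 1 M changes neither free-energy barrier: one species goes in and one saddle point comes out in each reaction. Apart from the standard state, the last step moves the first reaction's barrier by -0.4 and the second's by 0.0 kcal/mol: the low modes' treatment after Grimme.

Back to the two drawings, next to each other. Each reaction starts from a carbon with a double bond to an imine nitrogen and a single bond to a further nitrogen, and in each the imine nitrogen keeps its hydrogen. Each ends with a carbon that carries two double bonds: the central carbon of the ketene in the first reaction, the central carbon of the carbodiimide in the second. Elsewhere the drawings part. Oxygen appears in the first reaction alone. The first reaction breaks a bond between two carbons and a bond from carbon to nitrogen, and builds a new bond from carbon to nitrogen; the second reaction breaks a bond from carbon to hydrogen and a bond from nitrogen to hydrogen, and joins the two hydrogens. In the first drawing the hydrogens ride along on the methylene carbon and the nitrogens; in the second drawing two of them are the atoms that move.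

With the shift of a nitrogen and the departure of dihydrogen laid next to each other, in the second reaction a hydrogen is among the atoms whose bonds form or break, in the first reaction none is; both start from one molecule and end as more than one; the two are paired because their electronic barriers lie within 5.0 kcal/mol, their heavy atoms within three, they share no molecule and are not of one class. In electronic energy the first reaction's barrier is the higher by 1.1 kcal/mol, in free energy (low modes after Grimme, 1 M) by 5.6 kcal/mol: the gap has grown by 4.5 kcal/mol. Step by step, the first reaction's barrier less the second's changes by +4.2 with zero-point energy, by -0.2 on the way to enthalpy, by +0.9 on the way to free energy and by -0.4 kcal/mol in the last step; a plus raises the first reaction's barrier against the second's. The largest of the four parts is that of zero-point energy; in 81 of every 100 pairs of this kind (a hydrogen at the changing bonds in one reaction alone; both from one molecule to more than one) chosen as this one is, computed alike, in which one step leads at all, the same step leads. Zero-point energy shifts the second reaction's barrier by -7.0 and the first reaction's by -2.8 kcal/mol; the lower of the two steps is the second reaction's.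

C13-H13 sits on the carbon that stands between the imine nitrogen and N3 in the drawing of the second reaction. Counted off the drawings, the first reaction has seven bonds to hydrogen at its start and the second five. The first reaction has seven modes above 2,500 cm-1 in the reactant and seven at the saddle point; the second has five and three; in both the first count equals the number of bonds to hydrogen atoms; in the second reaction two bonds to hydrogen break, C13-H13 and N3-H3, and two such modes are missing at the saddle point; in the first reaction none breaks and none is missing. The first reaction's zero-point step has +0.2 from the modes above 2,500 cm-1 and -3.0 kcal/mol from all other modes together, the second's -9.2 and +2.2 kcal/mol: the part of the modes above 2,500 cm-1 is the lower in the second reaction. The zero-point step is the lower where a hydrogen is among the atoms whose bonds form or break, as in 82 of 100 pairs of this kind; here every pair of the kind is counted, whichever step leads, and only the two zero-point steps are compared. The modes above 2,500 cm-1 are the stretches of the bonds to hydrogen; in the second reaction the two bonds to hydrogen that break have no such stretch at the saddle point, and these stretches' zero-point energy comes off the barrier; all other modes together close again 5.2 kcal/mol of the gap of 9.4 kcal/mol that the modes above 2,500 cm-1 put between the two zero-point steps.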